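The forecaster saw the structures, the bonds that change, the level, the medium and what was asked. It saw no number of the calculation. The step before it was `CC[C@:8]1(c2ccc(F)cc2)[CH2:6][C:2](=O)[O:5]1>>CC[C:8](c1ccc(F)cc1)=[CH2:6].O=[C:2]=[O:5]`.

As drawn, from left to right, this step is a loss of carbon dioxide from a beta-lactone ([2+2] cycloreversion to an alkene).

What can be read straight off this drawing? The reactant holds a ring of four atoms: C8, C6, C2 and O5. C8 carries an ethyl group and a para-fluorophenyl group, C6 is a methylene, and C2 carries the carbonyl oxygen. C6-C2 breaks, and C8-O5 breaks. C6-C8 rises to a double bond, and O5-C2 rises to a double bond. The right-hand side holds two molecules where the left-hand side holds one.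

What should the transition state look like? The forecaster reasoned that both ring bonds would break in one kinetic event. It pictured positive character on C8 and negative character on O5.

Which bond should stretch the further? The forecaster argued that the aryl ring and the ethyl group on C8 would stabilise positive charge there. It expected the para fluorine to leave the aryl ring a reasonably good stabiliser of that charge. The forecaster concluded that C8-O5 should be stretched considerably farther than C6-C2. From this the forecaster inferred a length for each of the two bonds. The forecaster expected an overall position roughly midway between reactant and products.

How high should the climb be? The forecaster reasoned that opening the four-membered ring and splitting one molecule into two would ease the barrier. It argued that the cleavage of two ring bonds in one event would still have its cost. From these considerations the forecaster inferred a single figure for the barrier.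

Now to the energies. Energies are given in free energy (harmonic, 1 M) at ωB97M-V/def2-TZVP//B3LYP-D3(BJ)/def2-SVP in the gas phase, unless something else is named, and a barrier is counted from the reactant at its lowest located minimum.

What separates the two sides of the step? For the step as a whole, the calculation assigns a -17.6 kcal/mol reaction energy in free energy (harmonic, 1 M) between the separate, relaxed molecules of the two sides at ωB97M-V/def2-TZVP//B3LYP-D3(BJ)/def2-SVP in the gas phase.

The climb is the next matter. The barrier in free energy (harmonic, 1 M) above the reactant at its lowest located minimum in the gas phase, always with the saddle point and the minima on both sides as optimised at B3LYP-D3(BJ)/def2-SVP, comes to 28.7 kcal/mol at B3LYP-D3(BJ)/def2-SVP, 27.5 kcal/mol at B3LYP-D3(BJ)/6-31G(d), 38.5 kcal/mol at M06-2X/6-31G(d), 35.3 kcal/mol at M06-2X/def2-TZVP and 35.3 kcal/mol at ωB97M-V/def2-TZVP.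

The blind forecast of 33.0 kcal/mol for the barrier in free energy (harmonic, 1 M) above the reactant at its lowest located minimum at ωB97M-V/def2-TZVP//B3LYP-D3(BJ)/def2-SVP in the gas phase lies 2.3 kcal/mol under the calculated value.

What happens to the carbon-carbon bond of the ring on the way to the saddle point? The optimised structures have a C6-C2 distance of 1.52 Å at the reactant end of the path and a C6-C2 distance of 1.69 Å at the transition state.

The forecast of 1.85 Å for C6-C2 is 0.16 Å longer than the calculated value.

The carbon-oxygen bond of the ring is the next question. Along the path, the calculation has a C8-O5 distance of 1.49 Å at the reactant end of the path and a C8-O5 distance of 2.29 Å at the transition state.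

The forecast of 2.15 Å for C8-O5 is 0.14 Å shorter than the calculated value and counts as a hit.

The remaining question concerns the electrons of the four bonds. The charges are IAO charges and the bond orders are of Wiberg's kind, in the IAO basis, at B3LYP-D3(BJ)/def2-SVP. The path runs in one stage. The saddle point has a bond order of 0.67 for C6-C2 at the transition state and a bond order of 0.13 for C8-O5. The two bonds that end up double stand there with a bond order of 1.17 for C6-C8 and a bond order of 1.49 for O5-C2.

How far has each breaking bond come at that point? C6-C2 has made 29% of its change in bond order, and C8-O5 has made 85% of its change in bond order. On average the two breaking bonds stand at 57% of their change in bond order. The calculation also assigns a synchronicity of 0.51 at the transition state.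

The blind forecast that the transition state would be central holds: the transition state is central.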